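How high is the barrier for this step, and how far does the number differ from one level of theory to another?

Let us start with the bonds, and for that we need the step as drawn: `C1CC12[CH:8]=[CH:2][CH:6]=[CH:1]2.C[C:3](c1ccco1)=[S:5]>>C[C@:3]1(c2ccco2)[C@@H:8]2C3(CC3)[C@@H:1]([CH:6]=[CH:2]2)[S:5]1`. Two bonds form, C8-C3 and C1-S5. None breaks outright; the drawing shows double bonds moving instead. C3-S5 drops to a single bond, C8-C2 drops to a single bond, C6-C1 drops to a single bond, and C2-C6 rises to a double bond.

Look at the partners. In the five-membered ring of the diene, C8 and C1 are the end carbons, and both are joined to the carbon that carries the three-membered ring. C3 carries a methyl group and a furan ring, and S5 is its sulfur. In the product, C3, C8, C2, C6, C1 and S5 make a six-membered ring, and the carbon with the three-membered ring bridges C8 and C1. The step drawn here, read from left to right, is a hetero-Diels-Alder reaction of a diene with a thiocarbonyl compound.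

The calculation locates the saddle point and the minima on both sides at B3LYP-D3(BJ)/def2-SVP. At that saddle point the reacting atoms form a ring of six atoms, and its shape is endo. Every other level here is a single point: the structures stay as they were optimised, and only the energy is worked out anew. That leaves some open questions. How high is the saddle point? Which way does each of the other levels shift the barrier, and by how much? What becomes of the reaction energy?

One convention comes before any number: unless something else is named, an energy here is an electronic energy at B3LYP-D3(BJ)/def2-SVP in the gas phase and a barrier is counted from the separated molecules.

Take the shifts before the barriers themselves. The opening level for comparison is M06-2X/6-311+G(d,p), and going from B3LYP-D3(BJ)/def2-SVP to M06-2X/6-311+G(d,p)//B3LYP-D3(BJ)/def2-SVP, in electronic energy in the gas phase, raises the barrier, counted from the separated molecules, by 2.7 kcal/mol. A new basis set brings us to the next level, where going from B3LYP-D3(BJ)/def2-SVP to M06-2X/def2-TZVP//B3LYP-D3(BJ)/def2-SVP, in electronic energy in the gas phase, raises the barrier, counted from the separated molecules, by 4.7 kcal/mol. The last level keeps that basis set and carries another functional, and going from B3LYP-D3(BJ)/def2-SVP to ωB97X-D/def2-TZVP//B3LYP-D3(BJ)/def2-SVP, in electronic energy in the gas phase, raises the barrier, counted from the separated molecules, by 7.5 kcal/mol.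

Now the barriers, in the same order of levels. Our starting figure is a barrier that comes to 6.8 kcal/mol in electronic energy above the separated molecules at B3LYP-D3(BJ)/def2-SVP in the gas phase. The first single point brings a barrier that comes to 9.5 kcal/mol in electronic energy above the separated molecules at M06-2X/6-311+G(d,p)//B3LYP-D3(BJ)/def2-SVP in the gas phase. The second one brings a barrier that comes to 11.5 kcal/mol in electronic energy above the separated molecules at M06-2X/def2-TZVP//B3LYP-D3(BJ)/def2-SVP in the gas phase. The third one brings a barrier that comes to 14.3 kcal/mol in electronic energy above the separated molecules at ωB97X-D/def2-TZVP//B3LYP-D3(BJ)/def2-SVP in the gas phase.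

What about the two ends of the path, the separate reactants and the product? The step starts this series with a -16.3 kcal/mol reaction energy in electronic energy between the separate, relaxed molecules of the two sides at B3LYP-D3(BJ)/def2-SVP in the gas phase. Next stands a -19.4 kcal/mol reaction energy in electronic energy between the separate, relaxed molecules of the two sides at M06-2X/6-311+G(d,p)//B3LYP-D3(BJ)/def2-SVP in the gas phase. After it comes a -17.2 kcal/mol reaction energy in electronic energy between the separate, relaxed molecules of the two sides at M06-2X/def2-TZVP//B3LYP-D3(BJ)/def2-SVP in the gas phase. The series closes with a -17.6 kcal/mol reaction energy in electronic energy between the separate, relaxed molecules of the two sides at ωB97X-D/def2-TZVP//B3LYP-D3(BJ)/def2-SVP in the gas phase.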